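What is the barrier of this step, and how does its value depend on the starting point of the count, the level of theory and the medium?

In `Fc1ccc(/[CH:6]=[CH:9]/[CH:7]=[CH2:5])cc1.N#C/[CH:3]=[CH:1]/Cl>>N#C[C@H:3]1[C@@H:6](c2ccc(F)cc2)[CH:9]=[CH:7][CH2:5][C@@H:1]1Cl`, C6 at one end of the diene carries a para-fluorophenyl group and C5 at the other end is a methylene end, while C3 of the second molecule bears the cyano group and C1 bears chlorine. Two bonds form, C5-C1 and C6-C3, and C7-C9 rises to a double bond, while C5-C7, C9-C6 and C1-C3 each drop to a single bond. As drawn, from left to right, this step is a Diels-Alder reaction. The path studied is endo, with the cyano group as the reference.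

The forecaster reasoned that the aryl group should make the diene a somewhat better donor and that the cyano group should act as a strong acceptor. It judged that the chlorine would do little to the gap. The forecaster expected this match to ease the barrier and expected the distortion of the conjugated diene and the neighbouring substituents of the product to add to it. For the reaction energy the forecaster reasoned that turning pi bonds into sigma bonds should release a good deal of energy. It expected the lost conjugation of the aryl group with the diene and of the cyano group with the second molecule to give part of this back, along with the substituents on the new ring.

What follows is electronic energy at ωB97M-V/def2-TZVP on geometries from B3LYP-D3(BJ)/def2-SVP in the gas phase, with each barrier counted from the separated molecules, wherever nothing else is named. The climb to the saddle point comes to a barrier of 17.8 kcal/mol at ωB97M-V/def2-TZVP//B3LYP-D3(BJ)/def2-SVP in the gas phase, in electronic energy, above the separated molecules. The blind forecast of 20.0 kcal/mol for the barrier in electronic energy above the separated molecules at ωB97M-V/def2-TZVP//B3LYP-D3(BJ)/def2-SVP in the gas phase came out 2.2 kcal/mol too high.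

Next comes the starting point of the count. Beside the separated molecules there is a second zero, the complex of the two partners. That zero yields a barrier of 21.1 kcal/mol at ωB97M-V/def2-TZVP//B3LYP-D3(BJ)/def2-SVP in the gas phase, in electronic energy, above the complex of the two partners. Counted from the complex of the two partners the barrier in electronic energy at B3LYP-D3(BJ)/def2-SVP in the gas phase is 4.9 kcal/mol higher than counted from the separated molecules. One caution: in a basis of this size each partner borrows the other's basis functions once the two are close, which lowers the complex and the transition state by a few kcal/mol against the separated molecules (basis-set superposition).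

Now the level of theory. One set of structures, the saddle point and the minima on both sides as optimised at B3LYP-D3(BJ)/def2-SVP, gives a barrier in electronic energy above the separated molecules in the gas phase of 11.3 kcal/mol at B3LYP-D3(BJ)/def2-SVP, 14.1 kcal/mol at M06-2X/6-31G(d), 16.7 kcal/mol at ωB97X-D/6-311+G(d,p), 15.7 kcal/mol at ωB97X-D/def2-SVP and 17.8 kcal/mol at ωB97M-V/def2-TZVP. Each of these values can also be taken as a shift. Set against B3LYP-D3(BJ)/def2-SVP, M06-2X/6-31G(d)//B3LYP-D3(BJ)/def2-SVP raises the barrier, counted from the separated molecules, by 2.8 kcal/mol; both barriers are in electronic energy in the gas phase. In the same way, set against B3LYP-D3(BJ)/def2-SVP, ωB97X-D/6-311+G(d,p)//B3LYP-D3(BJ)/def2-SVP raises the barrier, counted from the separated molecules, by 5.4 kcal/mol; both barriers are in electronic energy in the gas phase. Likewise, set against B3LYP-D3(BJ)/def2-SVP, ωB97X-D/def2-SVP//B3LYP-D3(BJ)/def2-SVP raises the barrier, counted from the separated molecules, by 4.4 kcal/mol; both barriers are in electronic energy in the gas phase.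

Last comes the medium, with two continuum models for each of two solvents. Going from the gas phase to a conductor-like polarizable continuum model of acetonitrile at B3LYP-D3(BJ)/def2-SVP, in electronic energy, moves the barrier, counted from the separated molecules, by 0.5 kcal/mol: the two values count as about the same. Next, going from the gas phase to the SMD (solvation model based on density) continuum model of acetonitrile at B3LYP-D3(BJ)/def2-SVP, in electronic energy, moves the barrier, counted from the separated molecules, by 0.3 kcal/mol: the two values count as about the same. For the other solvent, going from the gas phase to a conductor-like polarizable continuum model of toluene at B3LYP-D3(BJ)/def2-SVP, in electronic energy, moves the barrier, counted from the separated molecules, by 0.3 kcal/mol: the two values count as about the same. Finally, going from the gas phase to the SMD (solvation model based on density) continuum model of toluene at B3LYP-D3(BJ)/def2-SVP, in electronic energy, moves the barrier, counted from the separated molecules, by 0.7 kcal/mol: the two values count as about the same.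

The step leads to the product `N#C[C@H]1[C@@H](c2ccc(F)cc2)C=CC[C@@H]1Cl`. The step shows a -42.8 kcal/mol reaction energy at ωB97M-V/def2-TZVP//B3LYP-D3(BJ)/def2-SVP in the gas phase, in electronic energy, between the minima at the two ends of the path. The path also has a -37.1 kcal/mol reaction energy at B3LYP-D3(BJ)/def2-SVP in the gas phase, in electronic energy, between the minima at the two ends of the path. The overall change comes to a -46.1 kcal/mol reaction energy at ωB97M-V/def2-TZVP//B3LYP-D3(BJ)/def2-SVP in the gas phase, in electronic energy, between the separate, relaxed molecules of the two sides. The blind forecast of -35.0 kcal/mol for the reaction energy in electronic energy between the separate, relaxed molecules of the two sides at ωB97M-V/def2-TZVP//B3LYP-D3(BJ)/def2-SVP in the gas phase came out 11.1 kcal/mol too high.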